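The bonds to be made and broken are read from `CC(=O)[C:7]#[N+:9][O-:6].CC(C)[C:1]#[CH:4]>>CC(=O)[c:7]1[n:9][o:6][cH:4][c:1]1C(C)C`: C7-C1 and O6-C4 have to be made, and no bond between the reacting atoms comes apart entirely. The step drawn here, read from left to right, is a 1,3-dipolar cycloaddition of a nitrile oxide to an alkyne. What are you looking at on the left? One molecule, `CC(=O)[C:7]#[N+:9][O-:6]`, is the nitrile oxide. Its reacting atoms run in a chain, C7, N9, O6: C7 is triply bonded to N9, N9 carries the formal positive charge, and O6, the end of the chain, carries the formal negative charge. C7 also bears an acetyl group, joined through its carbonyl carbon. The other molecule, `CC(C)[C:1]#[CH:4]`, is the alkyne. Its triple bond is C1-C4, with an isopropyl group on C1 and a hydrogen on C4, and the alkyne is terminal. Which end of the alkyne goes where? As drawn, C1, the carbon with the isopropyl group, bonds to C7, and C4, the carbon with the hydrogen, bonds to O6. And what of the two triple bonds? When you draw the product with localised bonds, C7-N9 drops to a double bond and C1-C4 drops to a double bond. N9-O6 is drawn as a single bond on both sides of the arrow. At the saddle point the reacting atoms C7, N9, O6, C4 and C1 form a ring of five atoms. What is new in the product, `CC(=O)[c:7]1[n:9][o:6][cH:4][c:1]1C(C)C`? It has a five-membered ring of C7, N9, O6, C4 and C1, and the formal charges are gone; C7 bears the acetyl group, C1 the isopropyl group and C4 its hydrogen. The geometries come from B3LYP-D3(BJ)/def2-SVP; the barriers, electronic energies in the gas phase, count from the separated molecules. 14.8 kcal/mol at B3LYP/def2-SVP, 8.0 kcal/mol at B3LYP-D3(BJ)/def2-SVP: this step's barrier moves by -6.8 kcal/mol between the two. That move has a median of -6.8 kcal/mol in its class (111 steps computed alike) and runs from -8.5 kcal/mol to -5.2 kcal/mol in eight of ten: this step lies inside that span. A next step of this class computed alike: its barrier at B3LYP/def2-SVP plus the class's median, give or take 1.7 kcal/mol, is what to expect at B3LYP-D3(BJ)/def2-SVP: it held in eight of ten or more of these steps. For this step too the sum came within the allowance: 8.0 kcal/mol, 0.0 kcal/mol from its barrier at B3LYP-D3(BJ)/def2-SVP; taken as it is, the barrier at B3LYP/def2-SVP misses that at B3LYP-D3(BJ)/def2-SVP by 6.8 kcal/mol; this step is one of the 111 steps counted.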